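`C[SiH:8](C)[CH2:9][C:7](C1CCC1)=[O:1]`

Here are the two bonds to deal with, Si8-O1 to be made and Si8-C9 to be broken, in the reaction as drawn: `C[SiH:8](C)[CH2:9][C:7](C1CCC1)=[O:1]>>C[SiH:8](C)[O:1][C:7](C1CCC1)=[CH2:9]`. As drawn, from left to right, this step is a 1,3-shift of a silyl group from carbon to oxygen.

What are you looking at on the left? A ketone. Its carbonyl carbon, C7, carries a double bond to O1, a single bond to the methylene carbon C9 and a single bond to a cyclobutyl group. That group is a saturated ring of four carbons, and none of its bonds stands among those that change.

Now look at C9. It bears two hydrogens, and its other two neighbours are C7 and the silicon atom Si8. What does Si8 carry besides C9? Two methyl groups and one hydrogen, and these stay on it from left to right. And O1? On the left it is bonded to C7 alone. Count along the chain from silicon to oxygen and you pass three bonds: Si8-C9, C9-C7 and C7-O1.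

Which bonds change, then? All three of those, and one new one appears. Si8-C9 breaks, Si8-O1 forms, C9-C7 rises to a double bond, and C7-O1 drops to a single bond.

What do you have on the right? A silyl enol ether. O1 now bridges Si8 and C7, C9 is a terminal methylene double-bonded to C7, and Si8 bears O1 where it bore C9.

The geometries come from B3LYP-D3(BJ)/def2-SVP; the barriers, electronic energies in the gas phase, count from the reactant at its lowest located minimum. This step's barrier is 34.1 kcal/mol at B3LYP/def2-SVP and 34.3 kcal/mol at B3LYP-D3(BJ)/def2-SVP: it moves by +0.2 kcal/mol. In its class, 118 steps computed alike, the same change comes to +1.0 kcal/mol in the median and to between -0.1 kcal/mol and +1.7 kcal/mol in eight of ten: this step lies inside that span. What to allow for on a next step of this class computed alike: 1.1 kcal/mol around the barrier at B3LYP/def2-SVP with the class's median added, as in eight of ten or more of these steps. For this step the sum is 35.1 kcal/mol and the barrier at B3LYP-D3(BJ)/def2-SVP 34.3 kcal/mol: 0.8 kcal/mol apart, within the allowance; with nothing added the two barriers lie 0.2 kcal/mol apart; this step is itself among the 118 steps counted.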